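`Fc1c(F)c(F)c(/[CH:8]=[CH:9]\[CH2:6][SiH3:2])c(F)c1F`

Start with the groups at the reacting atoms. C8 is an alkene carbon carrying one hydrogen and a pentafluorophenyl ring. C9 is its alkene partner, with one hydrogen of its own. C6 is a methylene carbon attached to C9, and it carries the silyl group, whose silicon, Si2, has three hydrogens and C6 as its four neighbours. The reaction as drawn: `Fc1c(F)c(F)c(/[CH:8]=[CH:9]\[CH2:6][SiH3:2])c(F)c1F>>Fc1c(F)c(F)c([C@@H:8]([CH:9]=[CH2:6])[SiH3:2])c(F)c1F`. As drawn, from left to right, this step is a 1,3-silyl shift of an allylsilane.

Reactant and product are isomers: no atom enters or leaves. In the reactant, the aryl ring and C6 stand cis across the C8-C9 double bond. The aryl ring has six carbons: five carry fluorine, and the sixth is bonded to C8. None of the ring's bonds is among those that change, and the three hydrogens on silicon stay there.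

Four bonds are involved. The Si2-C6 bond breaks, and Si2-C8 is the new bond, so the silyl group ends up on the carbon that carries the aryl ring. In the same step, C6-C9 rises to a double bond and C9-C8 drops to a single bond. What is new in the product is this: C8 is now a saturated carbon bearing hydrogen, the aryl ring, the silyl group and a vinyl group, four different groups, and it is drawn as a single stereocentre. C6 is now a terminal methylene end of that vinyl group.

Gas phase, electronic energies, barriers from the reactant at its lowest located minimum; the geometries come from B3LYP-D3(BJ)/def2-SVP. -1.4 kcal/mol: by so much this step's barrier moves from B3LYP/def2-SVP, 50.1 kcal/mol, to B3LYP-D3(BJ)/def2-SVP, 48.7 kcal/mol. Of its class 138 steps are computed alike: for them that move has a median of -1.6 kcal/mol, and eight of ten lie between -2.6 kcal/mol and -0.4 kcal/mol: this step lies inside that span. What to allow for on a next step of this class computed alike: 1.2 kcal/mol around the barrier at B3LYP/def2-SVP with the class's median added, as in eight of ten or more of these steps. On this step itself 50.1 kcal/mol with the median added gives 48.5 kcal/mol, 0.2 kcal/mol from the 48.7 kcal/mol at B3LYP-D3(BJ)/def2-SVP: within that allowance; with nothing added the two barriers lie 1.4 kcal/mol apart; this step is one of the 138 steps counted.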